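`O=[c:1]1[o:2][c:5](-c2ccc(Cl)cc2)[n:6][s:7]1>>O=[C:1]=[O:2].Clc1ccc([C:5]#[N+:6][S-:7])cc1`

`O=[c:1]1[o:2][c:5](-c2ccncc2)[n:6][s:7]1>>O=[C:1]=[O:2].c1cc([C:5]#[N+:6][S-:7])ccn1`

The two reactions drawn here belong to one class: read from left to right, each is a loss of carbon dioxide from a 1,3,4-oxathiazol-2-one to a nitrile sulfide.

The single change between the two structures is the aryl group: the 4-chlorophenyl member carries a benzene ring with chlorine opposite the point of attachment, the 4-pyridyl member a pyridine ring joined through the carbon opposite its ring nitrogen. Everything else in the drawings is shared. Each reactant is a five-membered heterocycle. Going round the ring: C1, O2, C5, N6, S7, and back to C1. C1 carries a carbonyl oxygen outside the ring, and C5 and N6 share the ring's double bond. In both members two bonds break, C5-O2 and S7-C1, and the drawing marks none as forming. C1-O2 rises to a double bond, so C1 leaves with its two oxygens as carbon dioxide, the first product. The second product is the nitrile sulfide: C5-N6 is now a triple bond, S7 stays bonded to N6, and the formal charges are plus on N6 and minus on S7. Note for later: the aryl group sits directly on C5, an atom that loses a bond, while the chlorine of the one member and the ring nitrogen of the other lie further off, across the aryl ring.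

Both members' barriers are counted from the reactant at its lowest located minimum; a gap is called only where it is larger than 1.0 kcal/mol; the numbers compared are electronic energies in the gas phase; the geometries come from B3LYP-D3(BJ)/def2-SVP for both levels. The 4-chlorophenyl member comes to a barrier of 34.2 kcal/mol at B3LYP-D3(BJ)/def2-SVP, the 4-pyridyl member to one of 34.8 kcal/mol; the gap, 0.6 kcal/mol, is too close to call. The 4-chlorophenyl member's barrier stands at 42.0 kcal/mol and the 4-pyridyl member's at 43.1 kcal/mol at ωB97M-V/def2-TZVP: the 4-chlorophenyl member has the lower barrier, by 1.1 kcal/mol. With the change of level the 4-chlorophenyl member's barrier moves by +7.8 kcal/mol and the 4-pyridyl member's by +8.3 kcal/mol; the gap, the 4-pyridyl member's barrier less the 4-chlorophenyl member's, goes from +0.6 kcal/mol to +1.1 kcal/mol: a move of 0.5 kcal/mol. With 189 pairs of 157 reactions of this class counted, barriers move by 7.5 kcal/mol in the median, gaps by 0.4 kcal/mol, each taken without its sign; in eight of ten pairs the gap moves by 1.0 kcal/mol at most; where the gap is called at B3LYP-D3(BJ)/def2-SVP, in 73 pairs, the order holds at ωB97M-V/def2-TZVP in 71, turns in none and is too close to call in 2; the count takes in this pair too. As for a further pair of this class, the gap at B3LYP-D3(BJ)/def2-SVP carries over to ωB97M-V/def2-TZVP as it is, within 1.0 kcal/mol in eight cases of ten; a single barrier is another matter: its median move, 7.5 kcal/mol, is at least twice the gap's, 0.4 kcal/mol; these numbers leave aside how near either level comes to the truth. Worked on this pair: a move of 0.5 kcal/mol, within the allowance of 1.0 kcal/mol; and an order that cannot be called at B3LYP-D3(BJ)/def2-SVP is called at ωB97M-V/def2-TZVP: the lower barrier is the 4-chlorophenyl member's.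

How often such an estimate holds was counted on some computed cases of the class; for further cases it may hold less often.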